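`CC(C)(C)[C:7]1=[C:8](C#N)[C@@H:5]2O[C@H:4]1[CH:9]=[CH:3]2>>CC(C)(C)[C:7]#[C:8]C#N.o1[cH:5][cH:3][cH:9][cH:4]1`

`COc1ccccc1[C:7]1=[C:8](C#N)[C@H:5]2O[C@@H:4]1[CH:9]=[CH:3]2>>COc1ccccc1[C:7]#[C:8]C#N.o1[cH:5][cH:3][cH:9][cH:4]1`

Each of the two reactions drawn here, read from left to right, is a retro-Diels-Alder loss of an alkyne from a 7-oxanorbornadiene to a furan.

The core is common to both reactions: a six-membered carbon ring bridged across by one oxygen atom, with two carbon-carbon double bonds in the ring. The bridgehead carbons C4 and C5 each carry that oxygen and one hydrogen. On one side of the ring, C3-C9 is the double bond with only hydrogens on it, with C9 joined to C4 and C3 joined to C5. On the other side, C7-C8 is the double bond, with C7 joined to C4 and C8 joined to C5, and C8 carries a cyano group in both molecules.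

Both reactions make the same bond changes. C5-C8 breaks and C4-C7 breaks, and no new bond forms between atoms that were apart. The oxygen stays on C4 and C5. C5-C3 rises to a double bond, C9-C4 rises to a double bond, and C3-C9 drops to a single bond. That leaves a five-membered ring of C4, C9, C3, C5 and the oxygen, the furan, and both reactions give this identical product. C7-C8 rises to a triple bond.

The one group that changes sits directly on C7, an atom that loses a bond. In the tert-butyl member it is a carbon bearing three methyl groups. In the 2-methoxyphenyl member it is a benzene ring joined to C7 through one ring carbon, with a methoxy group on the neighbouring ring carbon. Each group stays on C7 and ends up at one end of the alkyne, with the cyano group at the other end.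

One set of geometries, from B3LYP-D3(BJ)/def2-SVP, serves both kinds of energy, and the harmonic frequencies come from there too; which barrier is the lower is said only for gaps over 1.0 kcal/mol; the zero of both barriers is the reactant at its lowest located minimum; the barriers are given at B3LYP-D3(BJ)/def2-SVP, in the gas phase, all of them; 298.15 K and 1 atm, ideal gas, are the conditions of the free energies.

The barriers in electronic energy are 31.5 kcal/mol for the tert-butyl member and 33.4 kcal/mol for the 2-methoxyphenyl member; the tert-butyl member's is the lower by 1.9 kcal/mol.

For the tert-butyl member the barrier in free energy is 28.4 kcal/mol, for the 2-methoxyphenyl member it is 30.1 kcal/mol: the tert-butyl member has the lower barrier, by 1.7 kcal/mol.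

The tert-butyl member's barrier moves by -3.1 kcal/mol from electronic energy to free energy, the 2-methoxyphenyl member's by -3.3 kcal/mol; with its sign, as the 2-methoxyphenyl member's barrier less the tert-butyl member's, the gap reads +1.9 kcal/mol and then +1.7 kcal/mol: a move of 0.2 kcal/mol.

Over 202 counted pairs, made of 157 reactions of this class, the same change of the kind of energy moves a barrier by 3.7 kcal/mol in the median and a pair's gap by 0.2 kcal/mol, sizes without sign; eight of ten gaps move by 0.5 kcal/mol or less; where the gap is called in electronic energy, in 95 pairs, the order holds in free energy in 82, turns in none and is too close to call in 13; this pair is among those counted.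

When a further pair of the class is taken up, the gap in electronic energy stands for the gap in free energy, give or take 0.5 kcal/mol in eight cases of ten; a single barrier is another matter: its median move, 3.7 kcal/mol, is at least twice the gap's, 0.2 kcal/mol; these numbers leave aside how near the harmonic treatment comes to the truth.

For this pair the gap's move is 0.2 kcal/mol: within the 0.5 kcal/mol that covers eight cases of ten; and the order stands: the lower barrier is the tert-butyl member's in electronic energy and in free energy.

How often such an estimate holds was counted on some computed cases of the class; for further cases it may hold less often.

On the same geometries the more reliable ωB97M-V/def2-TZVP gives electronic barriers of 39.0 kcal/mol for the tert-butyl member and 40.5 kcal/mol for the 2-methoxyphenyl member.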